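`c1cncc([C:8]#[C:5][CH2:6][O:3][CH:9]=[CH2:1])c1`

Look at the ring of atoms in which the bonds change: C1, C9, O3, C6, C5 and C8, six atoms closing on themselves at the saddle point. The whole step is `c1cncc([C:8]#[C:5][CH2:6][O:3][CH:9]=[CH2:1])c1>>c1cncc([C:8]([CH2:1][CH:9]=[O:3])=[C:5]=[CH2:6])c1`. You start from `[CH2:1]=[CH:9][O:3][CH2:6][C:5]#[C:8]c1cccnc1`, where a vinyl group hangs on O3 and the methylene C6 links that oxygen to the alkyne. What has to happen? C1-C8 forms and O3-C6 breaks. Around the ring, C9-O3 rises to a double bond and C1-C9 drops to a single bond. Likewise C6-C5 rises to a double bond, and the triple bond C5-C8 is drawn double in `[CH2:6]=[C:5]=[C:8]([CH2:1][CH:9]=[O:3])c1cccnc1`, an allene that carries an aldehyde arm. The pyridine ring on C8 keeps all its bonds.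

How high is the barrier? And does the answer depend on what you mean by the word? You need a convention to begin with: the level is ωB97M-V/def2-TZVP//B3LYP-D3(BJ)/def2-SVP in the gas phase and the energies are given in electronic energy, unless something else is named; a barrier is counted from the reactant at its lowest located minimum. On those terms the saddle point stands at a barrier of 34.2 kcal/mol in electronic energy above the reactant at its lowest located minimum at ωB97M-V/def2-TZVP//B3LYP-D3(BJ)/def2-SVP in the gas phase.

Now walk through the kinds of energy. With the vibrational ground level included, you have a barrier of 32.2 kcal/mol in electronic energy with zero-point energy above the reactant at its lowest located minimum at ωB97M-V/def2-TZVP//B3LYP-D3(BJ)/def2-SVP in the gas phase. Next comes a barrier of 31.9 kcal/mol in enthalpy above the reactant at its lowest located minimum at ωB97M-V/def2-TZVP//B3LYP-D3(BJ)/def2-SVP in the gas phase. The free energy of activation is the difference in free energy between the transition state and the reactant, with thermal and entropic terms included. For this step it appears as a barrier of 33.8 kcal/mol in free energy (harmonic, 1 atm) above the reactant at its lowest located minimum at ωB97M-V/def2-TZVP//B3LYP-D3(BJ)/def2-SVP in the gas phase. What does the handling of the low modes do? The calculation gives a barrier of 33.0 kcal/mol in free energy (low modes after Grimme, 1 atm) above the reactant at its lowest located minimum at ωB97M-V/def2-TZVP//B3LYP-D3(BJ)/def2-SVP in the gas phase. And the standard state? There you find a barrier of 33.0 kcal/mol in free energy (low modes after Grimme, 1 M) above the reactant at its lowest located minimum at ωB97M-V/def2-TZVP//B3LYP-D3(BJ)/def2-SVP in the gas phase.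

Now keep the geometries and change the level: with the saddle point and the minima on both sides kept as optimised at B3LYP-D3(BJ)/def2-SVP, the barrier in electronic energy above the reactant at its lowest located minimum in the gas phase comes to 29.5 kcal/mol at B3LYP-D3(BJ)/def2-SVP, 30.6 kcal/mol at B3LYP/6-31G(d), 36.0 kcal/mol at ωB97X-D/def2-SVP, 34.9 kcal/mol at ωB97X-D/def2-TZVP and 34.2 kcal/mol at ωB97M-V/def2-TZVP. Against the geometry's own level, going from B3LYP-D3(BJ)/def2-SVP to B3LYP/6-31G(d)//B3LYP-D3(BJ)/def2-SVP, in electronic energy in the gas phase, raises the barrier, counted from the reactant at its lowest located minimum, by 1.1 kcal/mol. In the same comparison, going from B3LYP-D3(BJ)/def2-SVP to ωB97X-D/def2-SVP//B3LYP-D3(BJ)/def2-SVP, in electronic energy in the gas phase, raises the barrier, counted from the reactant at its lowest located minimum, by 6.5 kcal/mol. With the other basis set, going from B3LYP-D3(BJ)/def2-SVP to ωB97X-D/def2-TZVP//B3LYP-D3(BJ)/def2-SVP, in electronic energy in the gas phase, raises the barrier, counted from the reactant at its lowest located minimum, by 5.4 kcal/mol.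

What of a surrounding medium? For the first model, going from the gas phase to the SMD (solvation model based on density) continuum model of toluene at B3LYP-D3(BJ)/def2-SVP, in electronic energy, moves the barrier, counted from the reactant at its lowest located minimum, by 0.1 kcal/mol, which counts as about the same. For the second, going from the gas phase to the SMD (solvation model based on density) continuum model of acetonitrile at B3LYP-D3(BJ)/def2-SVP, in electronic energy, moves the barrier, counted from the reactant at its lowest located minimum, by 0.1 kcal/mol, which counts as about the same.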